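Start with what sits on each reacting atom. `[CH:9]#[N+:6][NH-:1]` is a nitrile imine. C9 carries one hydrogen and N1 carries one hydrogen, and the middle nitrogen N6 holds the positive formal charge, with the negative one on N1. `Fc1c(F)c(F)c([C:8]#[CH:5])c(F)c1F` is a terminal alkyne. C5 carries only its hydrogen, while C8 carries a benzene ring with fluorine on all five free positions. One alkyne carbon is bare and the other holds the ring, so the two ends of the triple bond are easy to tell apart. The two ends of the nitrile imine are just as easy to tell apart: one carbon, one nitrogen.

That gives two ways to bring the molecules together. Each end of the nitrile imine must bond to one alkyne carbon. Each way ends in a pyrazole, a ring of five atoms.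

One way goes by the name substituted carbon at nitrogen: `[CH:9]#[N+:6][NH-:1].Fc1c(F)c(F)c([C:8]#[CH:5])c(F)c1F>>Fc1c(F)c(F)c(-[c:8]2[nH:1][n:6][cH:9][cH:5]2)c(F)c1F`. There C9-C5 forms and N1-C8 forms. The ring-bearing carbon C8 ends up bonded to N1, in `Fc1c(F)c(F)c(-c2ccn[nH]2)c(F)c1F`.

The other way goes by the name substituted carbon at carbon: `[CH:9]#[N+:6][NH-:1].Fc1c(F)c(F)c([C:8]#[CH:5])c(F)c1F>>Fc1c(F)c(F)c(-[c:8]2[cH:9][n:6][nH:1][cH:5]2)c(F)c1F`. There C9-C8 forms and N1-C5 forms. The ring-bearing carbon C8 ends up bonded to C9, in `Fc1c(F)c(F)c(-[c:8]2[cH:9][n:6][nH:1][cH:5]2)c(F)c1F`, and N1 sits on the carbon that came in with only a hydrogen.

The forecaster reasoned that the nitrile imine would use its filled orbital, with the bigger lobe on C9. It reasoned that the alkyne would react through its empty orbital, with the bigger lobe on C5. The forecaster expected that the best orbital match would pair C9 with C5 and N1 with C8. It argued that this pairing would also keep the ring away from the forming carbon-carbon bond. The forecaster thought that the opposite pairing would be worse on both counts. The forecaster expected that the substituted carbon at nitrogen path would have the lower barrier.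

Unless something else is named, barriers are counted from the separated molecules and given in electronic energy, in the gas phase, at ωB97M-V/def2-TZVP//B3LYP-D3(BJ)/def2-SVP. The blind forecast that the substituted carbon at nitrogen path would have the lower barrier does not hold: the barrier in electronic energy above the separated molecules at ωB97M-V/def2-TZVP//B3LYP-D3(BJ)/def2-SVP in the gas phase on the substituted carbon at carbon path, 8.0 kcal/mol, and that on the substituted carbon at nitrogen path, 7.4 kcal/mol, are about the same.

Now the transition states. On both paths the reacting atoms form a ring of five atoms there. Take the pairing of C9 with C5: the optimised structure has C9-C5 at 2.28 Å and N1-C8 at 2.52 Å at the transition state of the substituted carbon at nitrogen path. Now the opposite pairing, where the calculation has C9-C8 at 2.41 Å and N1-C5 at 2.30 Å at the transition state of the substituted carbon at carbon path.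

Back to the energies: the barrier in electronic energy above the separated molecules at ωB97M-V/def2-TZVP//B3LYP-D3(BJ)/def2-SVP in the gas phase of the substituted carbon at nitrogen path and that of the substituted carbon at carbon path lie 0.6 kcal/mol apart, which counts as about the same. The substituted carbon at nitrogen path and the substituted carbon at carbon path lie too close to name a winner.

How far along are these structures? By bond order is meant the Wiberg bond order in the IAO basis, by charge the IAO charge, at B3LYP-D3(BJ)/def2-SVP. The transition state is early in both paths. As for the pace of the new bonds, N1-C5 and C9-C8 are about equally far along at the transition state of the substituted carbon at carbon path.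

On the nitrile imine ends, the two paths are about the same in the charge on C9 and the charge on N1, all at the transition state. At the alkyne carbons the calculation has C5 with a charge of -0.17 e at the transition state of the substituted carbon at carbon path and C8 with a charge of -0.07 e. The opposite pairing has C5 with a charge of -0.19 e at the transition state of the substituted carbon at nitrogen path and C8 with a charge of -0.05 e.

Then the products: the reaction energy in electronic energy between the separate, relaxed molecules of the two sides at ωB97M-V/def2-TZVP//B3LYP-D3(BJ)/def2-SVP in the gas phase on the substituted carbon at carbon path, -113.3 kcal/mol, and that on the substituted carbon at nitrogen path, -112.6 kcal/mol, are about the same. A last check on the barriers: the barrier in electronic energy above the separated molecules at B3LYP-D3(BJ)/def2-SVP in the gas phase on the substituted carbon at carbon path, 5.2 kcal/mol, is higher than that on the substituted carbon at nitrogen path, 3.7 kcal/mol.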